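Let us start with what is drawn. The reactant is `C=NOC(=O)O`, with labels `O=[C:8](O)[O:9][N:5]=[CH2:2]`. C8 is a carboxyl carbon: it carries a carbonyl oxygen and a hydroxyl group, and its third partner is O9. O9 is bonded to N5, and N5 is doubly bonded to the terminal methylene carbon C2. The product is `[O:9]=[N:5][CH2:2][C:8](=O)O`. There C8 keeps its carbonyl oxygen and its hydroxyl group but sits on C2, and N5 is doubly bonded to O9.

We can read the bookkeeping off these two drawings. C8-C2 forms. C8-O9 breaks. O9-N5 rises to a double bond. C2-N5 drops to a single bond. The reacting atoms C8, O9, N5 and C2 form a ring of four atoms at the transition state.

What would one say from the structures alone? The forecaster reasoned that a carboxyl group crossing from one end of a three-atom chain to the other should have no good orbital pathway. It thought that the carbonyl oxygen and the hydroxyl group could share charge while the migrating carbon is only weakly bound, and that this should help somewhat. It expected the four-membered arrangement to decide the height all the same. On the sequence, the forecaster argued that the carbon would have to let go of the oxygen before it could reach the methylene carbon. The forecaster judged that the saddle point should be central. It also expected one smooth passage over one transition state.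

Now we walk the path from the reactant end. Two conventions go on the board. On the energies: unless something else is named, an energy here is an electronic energy at B3LYP-D3(BJ)/def2-SVP in the gas phase, and a barrier is counted from the minimum at the reactant end of the path. On the bonding: bond orders are Wiberg bond orders in the IAO basis and charges are IAO charges.

We begin where the stretch of bond change opens, and we look at how C8 stands toward its old partner O9 and its new partner C2. In the calculation, at 2% of the stretch of the path in which the bonds change the electronic energy at B3LYP-D3(BJ)/def2-SVP in the gas phase is 15.7 kcal/mol above the minimum at the reactant end of the path, with C8-C2 at 2.42 Å (bond order 0.01), C8-O9 at 1.42 Å (0.93).

Next we go to the top and ask how high it is. The path's own summit comes out as a 66.5 kcal/mol barrier in electronic energy above the minimum at the reactant end of the path at B3LYP-D3(BJ)/def2-SVP in the gas phase. A single-point energy on the same geometries yields a 70.1 kcal/mol barrier in electronic energy above the minimum at the reactant end of the path at ωB97M-V/def2-TZVP//B3LYP-D3(BJ)/def2-SVP in the gas phase. On the height, the blind forecast of 45.0 kcal/mol for the barrier in electronic energy above the minimum at the reactant end of the path at B3LYP-D3(BJ)/def2-SVP in the gas phase lies 21.5 kcal/mol under the calculated value.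

Where along the stretch does that summit stand? The transition state comes at 51% of the stretch of the path in which the bonds change. The blind forecast that the transition state would be central holds: judged by how far the bond changes have come, the transition state is central.

Which of the two bonds at C8 moves when? For the new bond, C8-C2 is half changed at 54% of the stretch of the path in which the bonds change. For the old one, C8-O9 is half changed at 48% of that stretch. As to the sequence, the blind forecast that C8-O9 would change before C8-C2 along the path has the numbers leaning its way: they put C8-O9 ahead, though not by enough on every measure for a firm call.

Then the question of how many episodes the bond changes fall into: the forecast that the path would run in one stage holds: along the path the bonds change in one stage.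

Finally we go to the product end of the stretch and look again at the same two distances around C8. The computed path shows that at 97% of the stretch of the path in which the bonds change the electronic energy at B3LYP-D3(BJ)/def2-SVP in the gas phase is 26.4 kcal/mol above the minimum at the reactant end of the path, with C8-C2 at 1.61 Å (bond order 0.90), C8-O9 at 2.15 Å (0.07).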